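Bonds to make and break, by atom label, straight off the drawn reaction: `C[N+:7]([C-:8](C1OCCO1)[CH:9]=[CH2:3])=[CH2:4]>>C[N:7]1[C:8](C2OCCO2)=[CH:9][CH2:3][CH2:4]1`. As drawn, from left to right, this step is a 1,5-electrocyclisation of a C-vinyl azomethine ylide.

C4-C3 is the one new bond to make. No bond breaks outright. N7-C4 drops to a single bond, C9-C3 drops to a single bond, and C8-C9 rises to a double bond. The atoms involved run as an open chain: C4, N7, C8, C9, C3. Its two ends are C4 and C3, which share no bond in the reactant.

The reactant `[CH2:3]=[CH:9][C-:8](C1OCCO1)[N+:7](=[CH2:4])C` is neutral overall but carries two formal charges on neighbouring atoms: plus on N7, minus on C8. N7 bears a methyl group, a double bond to the methylene carbon C4 and a single bond to C8. C8 has no hydrogen. Its three partners are N7, C9 and a ring carbon of the substituent. That substituent is a dioxolane ring, five-membered, made of three carbons and two oxygens, and it is attached through the acetal carbon between the two oxygens. C9 bears one hydrogen and a double bond to the methylene end C3. The methyl group and the dioxolane ring take no part in the bond changes, and no hydrogen changes place.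

The product `C[N:7]1[CH2:4][CH2:3][CH:9]=[C:8]1C1OCCO1` has no formal charges and holds a new five-membered ring of N7, C8, C9, C3 and C4, closed by C4-C3. In that ring N7 is a neutral amine nitrogen with its methyl group, C8 bears the dioxolane ring and the double bond to C9, and C3 and C4 are two adjacent methylene links.

Geometries from B3LYP-D3(BJ)/def2-SVP; on them electronic energies in the gas phase, barriers from the reactant at its lowest located minimum. At B3LYP/def2-SVP this step's barrier is 10.8 kcal/mol, at B3LYP-D3(BJ)/def2-SVP 9.9 kcal/mol: a move by -0.9 kcal/mol. Among the 49 steps of its class computed alike the median move is -0.5 kcal/mol; between -1.0 kcal/mol and +0.1 kcal/mol lie eight of ten: this step lies inside that span. Between B3LYP/def2-SVP and B3LYP-D3(BJ)/def2-SVP the class's median move is small, -0.5 kcal/mol: on a next step of this class computed alike it is the allowance that counts: 0.6 kcal/mol around the barrier at B3LYP/def2-SVP with the median added, as in eight of ten or more of these steps. For this step too the sum came within the allowance: 10.3 kcal/mol, 0.4 kcal/mol from its barrier at B3LYP-D3(BJ)/def2-SVP; taken as it is, the barrier at B3LYP/def2-SVP misses that at B3LYP-D3(BJ)/def2-SVP by 0.9 kcal/mol; this step is one of the 49 steps counted.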